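Let us begin with what the board shows. We write the reaction as `N#C[C@H:2]([CH2:9]C(F)(F)F)[O:7][CH:6]=[O:3]>>N#C/[CH:2]=[CH:9]/C(F)(F)F.[O:7]=[CH:6][OH:3]`, and beside it the second reactant, `CO[CH2:9][C@@H:2](C#N)[O:7][CH:6]=[O:3]`. Both reactants are formate esters. C2 carries the cyano group and the ester oxygen O7 in both. C9 sits next to C2 and carries H9. On C9 stands the one thing we change: a trifluoromethyl group in one member, a methoxy group in the other. The change therefore sits directly on an atom that gives up a bond in this step. Reading the drawing, H9-O3 forms, H9-C9 breaks and C2-O7 breaks. C9-C2 rises to a double bond, O7-C6 rises to a double bond and C6-O3 drops to a single bond. The reacting atoms form a ring of six atoms at the transition state.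

What should this change do to the step? The forecaster reasoned that the trifluoromethyl group would make H9 more acidic and would stabilise a small negative charge at C9. It reasoned that the same inductive pull would destabilise the positive character developing at C2. The forecaster expected the methoxy oxygen to feed its lone pair into the forming double bond, in conjugation with the cyano group at the other end. It argued that this stabilisation would be partly felt at the saddle point. The forecaster concluded that the methoxy member would have the lower barrier, and it guessed a size for the gap as well.

What follows is electronic energy at ωB97M-V/def2-TZVP on geometries from B3LYP-D3(BJ)/def2-SVP in the gas phase, with each barrier counted from the reactant at its lowest located minimum, wherever nothing else is named. As for the direction in the calculation, the blind forecast that the methoxy member would have the lower barrier does not hold: the barrier in electronic energy above the reactant at its lowest located minimum at ωB97M-V/def2-TZVP//B3LYP-D3(BJ)/def2-SVP in the gas phase for the methoxy member, 55.5 kcal/mol, is higher than that for the trifluoromethyl member, 50.6 kcal/mol. The blind forecast of 3.0 kcal/mol for the gap by which the methoxy member would lie below the other, both barriers taken in electronic energy above the reactant at its lowest located minimum at ωB97M-V/def2-TZVP//B3LYP-D3(BJ)/def2-SVP in the gas phase, came out 7.9 kcal/mol too large. The barrier in electronic energy above the reactant at its lowest located minimum at ωB97M-V/def2-TZVP//B3LYP-D3(BJ)/def2-SVP in the gas phase of the methoxy member lies 4.9 kcal/mol above that of the trifluoromethyl member.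

Now we put the two transition states side by side and go round the ring bond by bond. By bond order is meant the Wiberg bond order in the IAO basis, at B3LYP-D3(BJ)/def2-SVP. The transition state is central in both members. The changed group stands on C9. The bond to ask about next is H9-C9, and here the share of its change in bond order that H9-C9 has made at the transition state of the methoxy member, 47%, is smaller than that at the transition state of the trifluoromethyl member, 57%. Then we follow H9 across to O3, where the share of its change in bond order that H9-O3 has made at the transition state of the methoxy member, 40%, is smaller than that at the transition state of the trifluoromethyl member, 54%. Within one member we can compare the two: H9-C9 and H9-O3 are about equally far along at the transition state of the trifluoromethyl member. Round the ring at C2 stands C2-O7, and there the share of its change in bond order that C2-O7 has made at the transition state of the trifluoromethyl member, 53%, is smaller than that at the transition state of the methoxy member, 62%. Stepping back from the single bonds, the mean share of their change in bond order that the three forming and breaking bonds have made at the transition state of the trifluoromethyl member, 55%, and that at the transition state of the methoxy member, 50%, are about the same.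

How evenly do the bonds move? The synchronicity at the transition state of the methoxy member, 0.88, is smaller than that at the transition state of the trifluoromethyl member, 0.98. Where does each step end, once formic acid has left? The reaction energy in electronic energy between the separate, relaxed molecules of the two sides at ωB97M-V/def2-TZVP//B3LYP-D3(BJ)/def2-SVP in the gas phase for the methoxy member, 4.4 kcal/mol, is lower than that for the trifluoromethyl member, 14.8 kcal/mol. Back at the barriers once more, the barrier in electronic energy above the reactant at its lowest located minimum at B3LYP-D3(BJ)/def2-SVP in the gas phase for the trifluoromethyl member, 45.6 kcal/mol, is lower than that for the methoxy member, 49.3 kcal/mol.

Does the share of the H9-C9 change go along with the barrier here?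

In this pair the lower barrier in electronic energy above the reactant at its lowest located minimum at ωB97M-V/def2-TZVP//B3LYP-D3(BJ)/def2-SVP in the gas phase goes with the larger share of its change in bond order that H9-C9 has made at the transition state.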